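Four bonds are at stake in `C1CC1[CH2:7][OH:1].COC[C:3](C)=[O:2]>>C1CC1[CH:7]=[O:1].COC[C@@H:3](C)[OH:2]`: H7-C7 and O1-H1 break, H7-C3 and H1-O2 form. H7 passes from C7 to C3 and H1 passes from O1 to O2, in the same step. C7-O1 rises to a double bond, and C3-O2 drops to a single bond. The alcohol `OCC1CC1` ends up as the aldehyde `O=CC1CC1`, and the ketone `COCC(C)=O` ends up as the alcohol `COC[C@@H](C)O`.

The second reaction keeps that ketone and swaps one group. Its alcohol is `[OH:1][CH2:7]c1cc(F)cc(F)c1`, which goes to the aldehyde `[O:1]=[CH:7]c1cc(F)cc(F)c1`. The group that varies sits directly on C7, an atom whose bond to H7 breaks and which ends up doubly bonded to O1. In one member that group is a cyclopropyl, a three-membered carbon ring. In the other it is a 3,5-difluorophenyl, a six-membered ring with two fluorines. C3 and O2 belong to the ketone, the other molecule, and C3 carries a methyl and a methoxymethyl group in both reactions.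

For a chemist choosing between the two alcohols, the open points are plain. How high is the barrier with each group? With the group changed on C7, does H7-C7 stand at a different stage at the transition state? Do the charges on the reacting atoms shift? And where does each reaction end?

For the energies, unless the sentence names something else, read every energy as electronic energy at ωB97M-V/def2-TZVP on geometries from B3LYP-D3(BJ)/def2-SVP in the gas phase and every barrier as measured from the separated molecules. On the height of the barrier, going from the 3,5-difluorophenyl member to the cyclopropyl member raises the barrier in electronic energy above the separated molecules at ωB97M-V/def2-TZVP//B3LYP-D3(BJ)/def2-SVP in the gas phase by 2.7 kcal/mol, from 25.5 kcal/mol to 28.2 kcal/mol.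

Next come the transition states, one member at a time. The charges are IAO charges and the bond orders are of Wiberg's kind, in the IAO basis, at B3LYP-D3(BJ)/def2-SVP. The bond to start from is H7-C7, on the carbon that carries the group, then O1-H1 on the same alcohol, then H7-C3 and H1-O2 on the ketone. How have these four bonds come along with the 3,5-difluorophenyl group in place? H7-C3, H1-O2, H7-C7 and O1-H1 are about equally far along at the transition state of the 3,5-difluorophenyl member. And with the cyclopropyl group on C7? At the transition state of the cyclopropyl member, H7-C3, H1-O2, H7-C7 and O1-H1 are about equally far along. Where on the path does the saddle point lie? The transition state is central in both members.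

Placing the members side by side, bond by bond and atom by atom, the two members are about the same in the share of its change in bond order that H7-C3 has made, the share of its change in bond order that H1-O2 has made, the share of its change in bond order that H7-C7 has made, the share of its change in bond order that O1-H1 has made, the charge on H7, the charge on C7, the charge on O1, the charge on H1, the charge on C3 and the charge on O2, all at the transition state.

Then the end of the step, with both product molecules in hand: the reaction energy in electronic energy between the separate, relaxed molecules of the two sides at ωB97M-V/def2-TZVP//B3LYP-D3(BJ)/def2-SVP in the gas phase for the 3,5-difluorophenyl member, -1.0 kcal/mol, is higher than that for the cyclopropyl member, -2.1 kcal/mol.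

For a second look at the barriers, the barrier in electronic energy above the separated molecules at B3LYP-D3(BJ)/def2-SVP in the gas phase for the 3,5-difluorophenyl member, 15.5 kcal/mol, is lower than that for the cyclopropyl member, 18.7 kcal/mol.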